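`C[C:5](=[CH:6]\O)/[C:9](C)=[CH:2]/N`

Which bonds have to be made and broken between C6, C5, C9 and C2? Write the step down and you can read them off: `C[C:5](=[CH:6]\O)/[C:9](C)=[CH:2]/N>>C[C:5]1=[C:9](C)[CH:2](N)[CH:6]1O`. What changes in this step is this: a carbon-carbon bond forms, a carbon-carbon single bond becomes a double bond and two carbon-carbon double bonds become single bonds; the class of this step holds steps that start from one molecule, taken from a public data set and computed anew, that share one pattern of such changes with it. In the steps of one class the same bonds change and the same ones share an atom; the members have at most 10 non-hydrogen atoms.

What are you starting from? You have a diene, an open chain of four carbons in the sequence C6, C5, C9, C2, with double bonds at C5-C6 and C9-C2 and a single bond at C5-C9 between them. What sits on those carbons? Each chain end is a carbon with one hydrogen: C6 also carries a hydroxyl group, and C2 carries an amino group. The two inner carbons, C5 and C9, each carry a methyl group. Now read the changes. C6-C2 forms between the two chain ends. C5-C6 drops to a single bond, C9-C2 drops to a single bond, and C5-C9 rises to a double bond. No bond breaks outright. At the saddle point, the reacting atoms form a ring of four atoms. And what do you end up with? You get a cyclobutene, in which C2 and C6 are saturated neighbours through the new bond, C2 bearing its amino group and one hydrogen, C6 its hydroxyl group and one hydrogen.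

Geometries from B3LYP-D3(BJ)/def2-SVP; on them electronic energies in the gas phase, barriers from the minimum at the reactant end of the path. The barrier of this step: 31.3 kcal/mol at B3LYP-D3(BJ)/def2-SVP; 31.5 kcal/mol at ωB97M-V/def2-TZVP; the move, +0.2 kcal/mol. That move has a median of +1.2 kcal/mol in its class (388 steps computed alike) and runs from -0.1 kcal/mol to +2.5 kcal/mol in eight of ten: this step lies inside that span. The class's median move, +1.2 kcal/mol, is smaller than the allowance, so it is the allowance that counts; the barrier at ωB97M-V/def2-TZVP of a next step computed alike is estimated by its barrier at B3LYP-D3(BJ)/def2-SVP with the class's median added, give or take 1.3 kcal/mol: the sum lay that near in eight of ten or more of the steps counted. With nothing added this step's barriers at B3LYP-D3(BJ)/def2-SVP and at ωB97M-V/def2-TZVP lie 0.2 kcal/mol apart; adding the median gives 32.5 kcal/mol and leaves 1.0 kcal/mol: within the allowance; on this step the median added makes the miss larger, not smaller. This step is one of the 388 steps counted.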